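`n1ccc(cc1)C(N[NH:4][C@@H:6]1[CH2:5][CH2:3][C@@H:1]([CH2:7][CH2:8]1)[c:2]1cccc[cH:9]1)=O`

A: Next to the moving part sit a phenyl ring, joined through C1-C2, and the nitrogen N4 on C6. Beyond N4 come a second nitrogen, a carbonyl and a pyridine ring, held at the position opposite its ring nitrogen. Here is the drawing: `n1ccc(cc1)C(N[NH:4][C@@H:6]1[CH2:5][CH2:3][C@@H:1]([CH2:7][CH2:8]1)[c:2]1cccc[cH:9]1)=O`

B: The moving part is the ring C6-C8-C7-C1-C3-C5. C1 and C6 stand opposite each other, each with a hydrogen and a substituent, and the drawing puts both substituents on the same ring face. C3, C5, C7 and C8 are methylene carbons, with C3 and C5 on one side and C7 and C8 on the other.

A: What does that ring do?

B: The motion is a cyclohexane ring passing out of its chair.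

A: Where do the structures and their energies come from?

B: The neural network potential OrbMol v2 produced geometries and energies.

A: Which chair does the ring start in?

B: The chair is the one in which N4 on C6 is equatorial and C2 on C1 is axial. Whether this chair is the lower of the two was not computed.

A: Take the forecast first, made from the drawing alone, with the phenyl ring and the pyridine end both in view.

B: The forecaster saw the ring substituents on the same face and the phenyl ring pressing against the axial hydrogens on C5 and C8, and judged the starting chair already strained, with gas-phase dispersion softening that only a little. It took the unsubstituted ring as its yardstick for both the barrier and the twist-boat. Leaving the chair, it reasoned, let C1 swing the phenyl ring outward, releasing part of that strain and bringing both the transition region and the twist-boat down relative to the start. It judged the relief partial at the barrier, where eclipsing dominated and the phenyl ring had only begun to move, and larger in the twist-boat. It had N4 staying roughly outward and contributing little, and it treated the distant pyridine-bearing acyl group as a spectator, with no hydrogen bond gained or lost across the ring. It therefore placed the barrier a little under the yardstick and the twist-boat somewhat above the start.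

A: Which shapes does the calculation give?

B: From the chair the ring moves to a twist-boat. In the chair the total pucker of the ring is 0.58 Å, at the saddle point 0.58 Å, in the twist-boat 0.77 Å. The group joined through C1-C2 turns as well.

A: And the energies?

B: Values are gas-phase electronic energy, measured from the first minimum. The computation yields a 9.9 kcal/mol barrier. The barrier is that of one initial conformer. The end lies 4.9 kcal/mol above the start. The twist-boat then faces a barrier of 5.0 kcal/mol for the way back.

A: How did the forecast do on the barrier?

B: The guess for the barrier, 9.5 kcal/mol, ended up 0.4 kcal/mol too low.

A: And on the twist-boat?

B: On end minus start the forecaster offered 4.0 kcal/mol, which is 0.9 kcal/mol too low.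

A: What stands behind these energies?

B: The potential imitates ωB97M-V with def2-TZVPD.

A: And the next step along the ring?

B: The other chair lies beyond this step and was not computed.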